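Student: What happens in this step, and how high is its barrier: `c1ccc2c(c(ccn2C[C@](O)(CC(C)(c2cc(c[c:2]c2OC[CH:9]=[CH2:4])C)C)C(F)(F)F)=O)c1>>CC(c1c2[c:2]([C@@H:9]([CH2:4])CO2)cc(c1)C)(C)C[C@@](Cn1ccc(=O)c2ccccc21)(C(F)(F)F)O`?

Tutor: Let us read the neighbours of the reacting atoms off the drawing. C2 is a carbon of the benzene ring; it bears no hydrogen and carries the unpaired electron. On one side, C2 is bonded to the ring carbon that holds the oxygen of the allyl group. On the other side it has a ring carbon with a hydrogen. From that oxygen a methylene group leads to C9, which bears one hydrogen and is double-bonded to the terminal C4. The ring carbon beyond the oxygen-bearing one holds a quaternary carbon with two methyl groups, and the long side chain behind it carries the hydroxyl and trifluoromethyl groups.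

Now compare the two sides. C9-C2 forms, as a new bond. C4-C9 becomes single, and in the product C4 is a methylene group on the new ring, holding the unpaired electron.

As drawn, the step is a five-membered ring closure by an aryl radical onto an allyl group.

What stays open? How close do C2 and C9 stand at the transition state? How far has C4-C9 stretched there? What is the barrier, and where does the step come out?

The two carbons of the new bond appear as C9-C2 at 2.33 Å at the saddle and C9-C2 at 1.51 Å at the end of the path. Turning to the double bond, the computation yields a C4-C9 separation of 1.32 Å at the start of the path, C4-C9 at 1.34 Å in the transition structure and C4-C9 at 1.48 Å at the end of the path.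

For the energies, barriers start from the starting minimum, as gas-phase free energy (1 atm, 298 K, low modes treated after Grimme). The origin of the energies and coordinates is OrbMol v2, a neural network potential. This step has a barrier that comes to 3.0 kcal/mol. Its balance is a -34.6 kcal/mol reaction energy between the path's two minima. The barrier comes from a single starting conformer. The potential aims to copy ωB97M-V in def2-TZVPD.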